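The bonds to be made in `CO[c:1]1[cH:7][cH:2]o[cH:8]1.CNC(=O)[CH:5]=[CH2:3]>>CNC(=O)[C@H:5]1[C@@H:2]2O[C@@H:8]([C:1](OC)=[CH:7]2)[CH2:3]1` are C2-C5 and C8-C3. As drawn, from left to right, this step is a Diels-Alder reaction. The furan `CO[c:1]1[cH:7][cH:2]o[cH:8]1` is a five-membered ring in which the oxygen is bonded to C2 and to C8, and C7 and C1 complete the ring between them. C2, C7 and C8 each carry a hydrogen, and C1 carries the methoxy group. Drawn with localised bonds, the ring has its two double bonds at C2-C7 and C1-C8, joined through the single bond C7-C1, and these four carbons make up the diene. The partner `CNC(=O)[CH:5]=[CH2:3]` is an acrylamide with a methyl group on nitrogen. Its double bond is C5-C3: C5 bears one hydrogen and the amide carbonyl, and C3 is the methylene end with two hydrogens. The new bonds join the two carbons next to the ring oxygen to the two ends of this alkene. C8, the ring carbon beside the methoxy-bearing C1, meets the methylene end C3, and C2, the ring carbon beside C7, meets C5, the carbon with the amide group. C7-C1 rises to a double bond. C2-C7 drops to a single bond, C1-C8 drops to a single bond, and C5-C3 drops to a single bond. The product `CNC(=O)[C@@H:5]1[CH2:3][C@H:8]2O[C@@H:2]1[CH:7]=[C:1]2OC` holds a new six-membered carbon ring of C2, C5, C3, C8, C1 and C7, with the furan oxygen as a bridge across C2 and C8. Its one carbon-carbon double bond carries the methoxy group at C1, and C2, C5 and C8 are the three stereocentres drawn in it. Electronic energies in the gas phase, barriers from the separated molecules; both levels on geometries from B3LYP-D3(BJ)/def2-SVP. +5.4 kcal/mol: by so much this step's barrier moves from B3LYP-D3(BJ)/def2-SVP, 7.2 kcal/mol, to ωB97M-V/def2-TZVP, 12.6 kcal/mol. The class's own record, 3,831 steps computed alike: a median move of +6.7 kcal/mol, eight of ten from +4.2 kcal/mol to +8.0 kcal/mol: this step lies inside that span. The barrier at B3LYP-D3(BJ)/def2-SVP with the class's median added came within 2.5 kcal/mol of the barrier at ωB97M-V/def2-TZVP in eight of ten or more of these steps: allow for as much on a next step of the class. For this step the sum is 13.9 kcal/mol and the barrier at ωB97M-V/def2-TZVP 12.6 kcal/mol: 1.3 kcal/mol apart, within the allowance.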